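Start at the reactant end of the path and take nothing on trust but the drawing. The step as drawn is `C[N+:7]([C-:3](c1c(F)c(F)c(F)c(F)c1F)[CH:2]=[CH2:9])=[CH2:8]>>C[N:7]1[C:3](c2c(F)c(F)c(F)c(F)c2F)=[CH:2][CH2:9][CH2:8]1`. The step drawn here, read from left to right, is a 1,5-electrocyclisation of a C-vinyl azomethine ylide.

Read the left side atom by atom. C3 carries the formal negative charge and the pentafluorophenyl ring, and it is bonded to N7 and to C2. N7 carries the formal positive charge and a methyl group, and it holds a double bond to the methylene end C8. C2 bears one hydrogen and holds a double bond to the other methylene end, C9. C8 and C9 are the two termini of a chain of five atoms, C8, N7, C3, C2 and C9, and the reactant as drawn has no bond between them.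

Now the right side. The product holds a five-membered ring. C8-C9 forms and closes it, and it is the one new bond in the drawing. In the drawing N7-C8 drops to a single bond, C2-C9 drops to a single bond, and C3-C2 rises to a double bond.

A drawing is silent on distances and energies, so the terms have to be fixed. In what follows, barriers are counted from the minimum at the reactant end of the path; unless something else is named they are given in electronic energy, in the gas phase, at B3LYP-D3(BJ)/def2-SVP. The charges are IAO charges and the bond orders are of Wiberg's kind, in the IAO basis.

How far apart do C8 and C9 stand at the near end of the stretch in which the bonds change, and what energy does the calculation assign there? At 2% of the stretch of the path in which the bonds change the electronic energy at B3LYP-D3(BJ)/def2-SVP in the gas phase is 5.0 kcal/mol above the minimum at the reactant end of the path, with C8-C9 at 2.73 Å (bond order 0.20).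

Where does the transition state lie? The transition state lies at 34% of the stretch of the path in which the bonds change. How long is C8-C9 at that point, and what is its bond order? At 34% of the stretch of the path in which the bonds change the electronic energy at B3LYP-D3(BJ)/def2-SVP in the gas phase is 9.9 kcal/mol above the minimum at the reactant end of the path, with C8-C9 at 2.41 Å (bond order 0.43).

How high, then, is the saddle point over the reactant? The climb comes out as a barrier in electronic energy above the minimum at the reactant end of the path at B3LYP-D3(BJ)/def2-SVP in the gas phase that comes to 9.9 kcal/mol. Beside it stands a barrier in electronic energy above the minimum at the reactant end of the path at ωB97M-V/def2-TZVP//B3LYP-D3(BJ)/def2-SVP in the gas phase that comes to 9.0 kcal/mol.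

How far has the bond change come at this saddle point? Judged by how far the bond change has come at the transition state, 33% (under 40% early, over 60% late), the transition state is early; the per cent of the stretch says where it lies on the way, which is another measure. The path runs in one stage.

Now hold C8-C9 to account at the far end of the stretch: how long is it there, and what bond order does it reach? At 99% of the stretch of the path in which the bonds change the electronic energy at B3LYP-D3(BJ)/def2-SVP in the gas phase is 26.4 kcal/mol below the minimum at the reactant end of the path, with C8-C9 at 1.71 Å (bond order 0.96). The point at 99% of that stretch is not the path's end: its energy stands 11.5 kcal/mol above the minimum at the product end of the path. The step as a whole comes with a -37.9 kcal/mol reaction energy in electronic energy between the minima at the two ends of the path at B3LYP-D3(BJ)/def2-SVP in the gas phase.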